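What can be read off before any energy is known? The propyl member runs as `C[C:9]1=[CH:8]C[CH:2]=[CH:7]1.CCC[CH:3]=[O:6]>>CCC[C@@H:3]1[C@H:8]2C[C@H:2]([CH:7]=[C:9]2C)[O:6]1`, and the difluoromethyl member runs as `C[C:9]1=[CH:8]C[CH:2]=[CH:7]1.FC(F)[CH:3]=[O:6]>>C[C:9]1=[CH:7][C@@H:2]2C[C@H:8]1[C@H:3](C(F)F)[O:6]2`. Both start from the same diene, `C[C:9]1=[CH:8]C[CH:2]=[CH:7]1`. Its methyl group stands on C9, directly beside C8, and C8 and C2 are the two ring carbons that take up the aldehyde. Two bonds form: C8-C3 and C2-O6. The drawing also demands more of the old bonds. C3-O6 drops to a single bond, as do C8-C9 and C7-C2, while C9-C7 rises to a double bond.

What exactly differs? Only the group on C3: propyl in one member, difluoromethyl in the other. C3 gains a bond in this step, and the varied group therefore sits directly on a reacting atom.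

What should that do to the barrier? The forecaster reasoned that the two fluorines would pull electron density from C3 and lower the acceptor orbital of the carbonyl. That should make C3 much more electrophilic, which the forming C8-C3 bond would need. The forecaster expected the propyl group to act as a weak donor and to leave C3 less willing to accept the diene. The forecaster concluded that the difluoromethyl member should have the lower barrier, and it guessed a definite value for the gap.

Here the level is ωB97M-V/def2-TZVP//B3LYP-D3(BJ)/def2-SVP in the gas phase, energies are told in electronic energy and a barrier is measured from the separated molecules, save where something else is named. On the order of the two barriers, the blind forecast that the difluoromethyl member would have the lower barrier holds: the barrier in electronic energy above the separated molecules at ωB97M-V/def2-TZVP//B3LYP-D3(BJ)/def2-SVP in the gas phase for the difluoromethyl member, 11.2 kcal/mol, is lower than that for the propyl member, 20.2 kcal/mol. The blind forecast of 4.0 kcal/mol for the gap by which the difluoromethyl member would lie below the other, both barriers taken in electronic energy above the separated molecules at ωB97M-V/def2-TZVP//B3LYP-D3(BJ)/def2-SVP in the gas phase, came out 5.0 kcal/mol too small. Counted directly in the calculation, the barrier in electronic energy above the separated molecules at ωB97M-V/def2-TZVP//B3LYP-D3(BJ)/def2-SVP in the gas phase of the propyl member lies 9.0 kcal/mol above that of the difluoromethyl member.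

A barrier alone says nothing about the structure at the top, and that has to be examined next. By bond order is meant the Wiberg bond order in the IAO basis, by charge the IAO charge, at B3LYP-D3(BJ)/def2-SVP. In each member the reacting atoms form a ring of six atoms, and the arrangement is endo.

Which forming bond has come further, C8-C3, which ends on the carbon that carries the varied group, or C2-O6? At the transition state of the propyl member, C2-O6 is less advanced than C8-C3, and at the transition state of the difluoromethyl member, C2-O6 is less advanced than C8-C3. Where on the path do these structures stand? The transition state is central in both members.

What of the varied carbon itself? The charge on C3 at the transition state of the difluoromethyl member, 0.12 e, is more negative than that at the transition state of the propyl member, 0.16 e. And the other reacting atoms, the progress of the forming bonds, and how evenly they change? The two members are about the same in the mean share of their change in bond order that the two forming bonds have made, the charge on C8, the charge on C2, the charge on O6 and the synchronicity, all at the transition state.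

Where does the step end? The reaction energy in electronic energy between the separate, relaxed molecules of the two sides at ωB97M-V/def2-TZVP//B3LYP-D3(BJ)/def2-SVP in the gas phase for the propyl member, -12.0 kcal/mol, is higher than that for the difluoromethyl member, -20.4 kcal/mol.

One question remains for a sceptic: is the difference in barriers tied to a single method? The barrier in electronic energy above the separated molecules at B3LYP-D3(BJ)/def2-SVP in the gas phase for the difluoromethyl member, 6.5 kcal/mol, is lower than that for the propyl member, 17.2 kcal/mol.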